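`O=[C:5]1[CH2:1][C@:6](c2ccccc2)(c2ccccc2F)[O:4]1>>O=[C:5]=[O:4].Fc1ccccc1[C:6](c1ccccc1)=[CH2:1]`

`N#Cc1cccc([C@:6]2(c3ccccc3)[CH2:1][C:5](=O)[O:4]2)c1>>N#Cc1cccc([C:6](c2ccccc2)=[CH2:1])c1.O=[C:5]=[O:4]`

The two reactions shown share their class: either one, taken from left to right as drawn, is a loss of carbon dioxide from a beta-lactone ([2+2] cycloreversion to an alkene).

The single change between the two structures is the aryl group on C6: a 2-fluorophenyl group in the 2-fluorophenyl member, a 3-cyanophenyl group in the 3-cyanophenyl member. On the left-hand side of each reaction stands one molecule, a beta-lactone whose four-membered ring holds C1, C5, O4 and C6. C1 is a methylene carbon, C5 is the carbonyl carbon, and C6 is the ring carbon that bears a phenyl group and the changed aryl group. On the right-hand side stand two molecules: carbon dioxide, made up of C5, O4 and the carbonyl oxygen of the ring, and an alkene with a methylene end at C1 and both aryl groups on C6. In both members C1-C5 and C6-O4 break, and the four-membered ring is gone. C1-C6 rises to a double bond, and O4-C5 rises to a double bond. On each side of each reaction, the changed group is attached directly to C6, an atom whose bonds change. In the 2-fluorophenyl member the fluorine stands on the aromatic carbon adjacent to the one bonded to C6. In the 3-cyanophenyl member the cyano group stands on the aromatic carbon two positions along from the one bonded to C6.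

Only the level changes; the reaction energies stay electronic and in the gas phase; the structures of reactants and products were optimised once, at B3LYP-D3(BJ)/def2-SVP, and both levels use them; lower means more negative or less positive, and a lower member is named only where the two differ by more than 1.0 kcal/mol; a reaction energy is, for both members, the difference between the separate, relaxed molecules of the two sides, left-hand side subtracted from right-hand side.

At M06-2X/def2-TZVP the reaction energy of the 2-fluorophenyl member is -11.6 kcal/mol and that of the 3-cyanophenyl member -13.5 kcal/mol; the two differ by 1.9 kcal/mol, with the 3-cyanophenyl member the lower.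

The 2-fluorophenyl member's reaction energy at ωB97M-V/def2-TZVP amounts to -9.2 kcal/mol, the 3-cyanophenyl member's to -10.9 kcal/mol: a difference of 1.7 kcal/mol, and the 3-cyanophenyl member lies lower.

The 3-cyanophenyl member's reaction energy less the 2-fluorophenyl member's equals the energy of an exchange on paper, in which the 3-cyanophenyl member's reaction runs forwards and the 2-fluorophenyl member's backwards.

Putting ωB97M-V/def2-TZVP in place of M06-2X/def2-TZVP shifts the 2-fluorophenyl member's reaction energy by +2.4 kcal/mol and the 3-cyanophenyl member's by +2.6 kcal/mol; with its sign, the difference is -1.9 kcal/mol before and -1.7 kcal/mol after the change, 0.2 kcal/mol apart.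

From 106 reactions of this class 196 pairs were formed and counted: the median shift of a reaction energy is 1.7 kcal/mol in size, the median change of a difference 0.3 kcal/mol; eight in ten differences change by 0.5 kcal/mol or less; of 140 pairs with a lower member at M06-2X/def2-TZVP, that member is still the lower at ωB97M-V/def2-TZVP in 137, the other one in none, and the call is too close in 3; this pair is one of the pairs counted for the class.

If a further pair from the class is to be judged, take the difference at ωB97M-V/def2-TZVP to be its value at M06-2X/def2-TZVP: within 0.5 kcal/mol of that value eight times out of ten; of the 140 ranked pairs the ranking survives in 137; one reaction energy alone shifts by 1.7 kcal/mol in the median, at least double the 0.3 kcal/mol of a difference; what is measured is the change of level, not the error of either level.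

This pair's own difference changes by 0.2 kcal/mol between the two settings, within the rule's 0.5 kcal/mol; and the 3-cyanophenyl member keeps the lower reaction energy from M06-2X/def2-TZVP to ωB97M-V/def2-TZVP.

How often such an estimate holds was counted on some computed cases of the class; for further cases it may hold less often.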